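How far does the barrier of this step differ from one level of theory to the next?

Start with the bonds that have to be made: in `C/[CH:9]=[N+:3](/C)[O-:2].CO/[CH:8]=[CH:5]/C>>CO[C@H:8]1[C@@H:9](C)[N:3](C)[O:2][C@@H:5]1C`, C9-C8 and O2-C5 form. No drawn bond breaks outright. C9-N3 drops to a single bond, and C8-C5 drops to a single bond. The formal charges on N3 and O2 are gone in the product, whose ring holds five atoms: O2, N3, C9, C8 and C5. Methyl groups stand on N3, C9 and C5, and the methoxy group stands on C8.

The step drawn here, read from left to right, is a 1,3-dipolar cycloaddition of a nitrone to an alkene.

The saddle point and the minima on both sides were optimised at B3LYP-D3(BJ)/def2-SVP, and every other level named here is a single point on those geometries. At the saddle point the reacting atoms form a ring of five atoms, and the shape is endo, with the methyl group on the alkene as the reference. How high is the barrier at each level? And how far apart do the levels stand?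

For the energies, unless something else is named, barriers are counted from the separated molecules and given in electronic energy, in the gas phase, at B3LYP-D3(BJ)/def2-SVP. The optimised structures themselves give a barrier of 18.3 kcal/mol at B3LYP-D3(BJ)/def2-SVP in the gas phase, in electronic energy, above the separated molecules. Next comes a barrier of 18.0 kcal/mol at B3LYP-D3(BJ)/6-31G(d)//B3LYP-D3(BJ)/def2-SVP in the gas phase, in electronic energy, above the separated molecules. A change of basis set brings a barrier of 24.8 kcal/mol at B3LYP-D3(BJ)/def2-TZVP//B3LYP-D3(BJ)/def2-SVP in the gas phase, in electronic energy, above the separated molecules. The last of the levels, with another functional, gives a barrier of 26.0 kcal/mol at M06-2X/def2-TZVP//B3LYP-D3(BJ)/def2-SVP in the gas phase, in electronic energy, above the separated molecules.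

Now the other end of the path, the product against the starting molecules. The calculation arrives at a reaction energy of -24.5 kcal/mol at B3LYP-D3(BJ)/def2-SVP in the gas phase, in electronic energy, between the separate, relaxed molecules of the two sides. Beside it stands a reaction energy of -26.6 kcal/mol at B3LYP-D3(BJ)/6-31G(d)//B3LYP-D3(BJ)/def2-SVP in the gas phase, in electronic energy, between the separate, relaxed molecules of the two sides. Then there is a reaction energy of -17.2 kcal/mol at B3LYP-D3(BJ)/def2-TZVP//B3LYP-D3(BJ)/def2-SVP in the gas phase, in electronic energy, between the separate, relaxed molecules of the two sides. The series closes with a reaction energy of -26.9 kcal/mol at M06-2X/def2-TZVP//B3LYP-D3(BJ)/def2-SVP in the gas phase, in electronic energy, between the separate, relaxed molecules of the two sides.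

That leaves your question, the distance of each barrier from the one at the geometry's own level, taken in the same order. From B3LYP-D3(BJ)/def2-SVP to B3LYP-D3(BJ)/6-31G(d)//B3LYP-D3(BJ)/def2-SVP the barrier, counted from the separated molecules, moves by 0.3 kcal/mol: the two values count as about the same; both barriers are in electronic energy in the gas phase. With the next basis set, from B3LYP-D3(BJ)/def2-SVP to B3LYP-D3(BJ)/def2-TZVP//B3LYP-D3(BJ)/def2-SVP the barrier, counted from the separated molecules, rises by 6.5 kcal/mol; both barriers are in electronic energy in the gas phase. And for the last level, from B3LYP-D3(BJ)/def2-SVP to M06-2X/def2-TZVP//B3LYP-D3(BJ)/def2-SVP the barrier, counted from the separated molecules, rises by 7.7 kcal/mol; both barriers are in electronic energy in the gas phase.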